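How high is the barrier of the step `CC(C)(C)CC[S@@H+:6][Si-:5](C)C>>CC(C)(C)CC[S:6][SiH:5](C)C` at each of three levels of theory, and what does each change of level do to that barrier?

Si5-H6 has to form and S6-H6 has to break. In the reactant, H6 is bonded to S6, which carries a formal positive charge and a two-carbon chain ending in a tert-butyl group. S6 is also bonded to Si5, which carries a formal negative charge and two methyl groups. In the product, the former H6 is bonded to Si5, which then has four bonds, S6 has two bonds, and both atoms are drawn neutral. The step drawn here, read from left to right, is a shift of a hydrogen from sulfur to silicon in the Lewis adduct of a silylene with a single thiol molecule, the second half of the insertion into the S-H bond, computed in the gas phase.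

The saddle point between these two structures and the minima on both sides were optimised at B3LYP-D3(BJ)/def2-SVP in the gas phase. The levels B3LYP/def2-SVP and M06-2X/6-311+G(d,p) enter as single points on those geometries. This leaves several questions open. What does the dispersion term do to the barrier of this step? What does going from B3LYP-D3(BJ)/def2-SVP to M06-2X/6-311+G(d,p) do to it? How high is the saddle point at each level, and what is the reaction energy at each?

For the energies of this step, unless the sentence names something else, read every energy as electronic energy at B3LYP-D3(BJ)/def2-SVP in the gas phase and every barrier as measured from the reactant at its lowest located minimum. Taking the dispersion term to begin with, in the calculation, at B3LYP-D3(BJ)/def2-SVP, in electronic energy, the D3(BJ) dispersion term raises the barrier, counted from the reactant at its lowest located minimum, by 1.8 kcal/mol. Turning to the remaining single-point level, the calculation finds that from B3LYP-D3(BJ)/def2-SVP to M06-2X/6-311+G(d,p)//B3LYP-D3(BJ)/def2-SVP the barrier, counted from the reactant at its lowest located minimum, rises by 2.7 kcal/mol; both barriers are in electronic energy in the gas phase.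

As for the height of the saddle point itself, with the saddle point and the minima on both sides kept as optimised at B3LYP-D3(BJ)/def2-SVP, the barrier in electronic energy above the reactant at its lowest located minimum in the gas phase comes to 10.8 kcal/mol at B3LYP-D3(BJ)/def2-SVP, 9.0 kcal/mol at B3LYP/def2-SVP and 13.5 kcal/mol at M06-2X/6-311+G(d,p).

The reaction energies remain, taken in the same order of levels. From the reactant to the product, the calculation gives a -51.9 kcal/mol reaction energy at B3LYP-D3(BJ)/def2-SVP in the gas phase, in electronic energy, between the reactant and the product, each at its lowest located minimum. Next comes a -52.8 kcal/mol reaction energy at B3LYP/def2-SVP//B3LYP-D3(BJ)/def2-SVP in the gas phase, in electronic energy, between the reactant and the product, each at its lowest located minimum. The third level yields a -52.5 kcal/mol reaction energy at M06-2X/6-311+G(d,p)//B3LYP-D3(BJ)/def2-SVP in the gas phase, in electronic energy, between the reactant and the product, each at its lowest located minimum.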